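In the reaction as drawn, `COC[n:7]1[n:6][c:2](-c2ccccc2)[o:5][c:8]1=O>>COC[N-:7][N+:6]#[C:2]c1ccccc1.O=[C:8]=[O:5]`, a methoxymethyl group sits on N7, a phenyl group on C2 and an exocyclic carbonyl oxygen on C8. The step drawn here, read from left to right, is a loss of carbon dioxide from a 1,3,4-oxadiazol-2(3H)-one to a nitrile imine. The reactant is a neutral ring of five atoms, N7, N6, C2, O5 and C8, with nitrogen bonded to nitrogen and the ring oxygen between C2 and C8. N7 has three neighbours: N6, C8 and the methylene carbon of the methoxymethyl group. C8 has three neighbours as well, none of them carbon: N7, O5 and the carbonyl oxygen. C2 is bonded to N6, to O5 and to one carbon of the phenyl ring. Two bonds break in the step as drawn, C2-O5 and N7-C8, and both are ring bonds; no new bond forms between separate atoms. These two cuts divide the ring into a three-atom chain, N7, N6 and C2, and a two-atom unit, O5 and C8. C8-O5 rises to a double bond, and the carbon dioxide on the right has C8 at its centre, with O5 and the carbonyl oxygen at its ends. In the other product, C2-N6 is drawn as a triple bond. N6 there bears a formal positive charge and N7, now with two neighbours, a formal negative charge. No structure was relaxed in a solvent model: each such model acts on the gas-phase geometries as they are; barriers are heights above the reactant at its lowest located minimum; the level is B3LYP-D3(BJ)/def2-SVP throughout, and the kind of energy is electronic. This step's barrier stands at 48.6 kcal/mol in a conductor-like polarizable continuum model of acetonitrile and at 49.3 kcal/mol in the SMD (solvation model based on density) continuum model of acetonitrile; that makes a shift of +0.7 kcal/mol. With 111 steps of this class counted, the barrier shifts by a median of +0.5 kcal/mol, in eight of ten steps by +0.2 kcal/mol to +0.8 kcal/mol; this step belongs to those counted and lies within that span. If a further step of this class is in question, the class's rule gives that step's barrier in the SMD model of acetonitrile as the one in the conductor-like model of acetonitrile plus 0.5 kcal/mol, in most cases within 0.3 kcal/mol, the span's greatest distance from the median; the margin speaks of the shift alone and leaves open whether either model is right; at 0.3 kcal/mol the margin is over half of the median's 0.5 kcal/mol: the rule says which way the barrier shifts rather than how far. Taking this step as the case, 48.6 kcal/mol plus 0.5 kcal/mol is 49.1 kcal/mol; computed in the SMD model of acetonitrile, the barrier is 49.3 kcal/mol; the gap, 0.2 kcal/mol, lies inside the margin; had nothing been added, 0.7 kcal/mol would lie between the two.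

How often such an estimate holds was counted on some computed cases of the class; for further cases it may hold less often.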